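One bond has to be made and two have to be broken in `CC(C)(C)[S@@:9](=[O:2])[S:1][CH2:7]c1ccc(Cl)cc1>>CC(C)(C)[S:9][OH:2].Clc1ccc([CH:7]=[S:1])cc1`: H7-O2 forms, H7-C7 breaks and S1-S9 breaks. On the left, S9 carries the tert-butyl group, the oxygen O2 and the second sulfur, S1. S9 and S1 are the two sulfur atoms, so S1-S9 is the sulfur-sulfur bond of the starting material. S1 is joined to C7, and C7 carries H7 and the chlorophenyl ring.

On the right, the same atoms stand in two separate molecules. One is `CC(C)(C)[S:9][OH:2]`, in which the former H7 now sits on O2 and the tert-butyl group stays on S9. The other is `[S:1]=[CH:7]c1ccc(Cl)cc1`, in which the chlorophenyl ring stays on C7. As drawn, C7-S1 rises to a double bond and S9-O2 drops to a single bond. The atoms to keep in mind are H7, O2, S9, S1 and C7: at the transition state the reacting atoms form a ring of five atoms, and H7 has to pass from C7 to O2 across that ring.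

The step drawn here, read from left to right, is a syn elimination of a thiosulfinate over five centres, giving a thiocarbonyl compound and a sulfenic acid.

For what comes next, energies are given in electronic energy at B3LYP-D3(BJ)/def2-SVP in the gas phase and a barrier is counted from the minimum at the reactant end of the path, unless something else is named. By bond order is meant the Wiberg bond order in the IAO basis.

The bonds to watch along the path are H7-O2, H7-C7 and S1-S9. At 2% of the stretch of the path in which the bonds change, the electronic energy at B3LYP-D3(BJ)/def2-SVP in the gas phase is 3.8 kcal/mol above the minimum at the reactant end of the path, with H7-O2 at 1.90 Å (bond order 0.07), H7-C7 at 1.11 Å (0.86), S1-S9 at 2.33 Å (0.70).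

How high does the climb go? The calculation arrives at a 14.7 kcal/mol barrier at B3LYP-D3(BJ)/def2-SVP in the gas phase, in electronic energy, above the minimum at the reactant end of the path. Beside it stands a 24.5 kcal/mol barrier at ωB97M-V/def2-TZVP//B3LYP-D3(BJ)/def2-SVP in the gas phase, in electronic energy, above the minimum at the reactant end of the path.

Where on the stretch does the transition state lie? The transition state comes at 44% of the stretch of the path in which the bonds change. Judged by how far the bond changes have come at the transition state, 51% on average (under 40% early, over 60% late), the transition state is central; the per cent of the stretch says where it lies on the way, which is another measure.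

Do the two bonds at H7 change one after the other? Along the path H7-C7 and H7-O2 change together, and at the transition state, H7-C7 and H7-O2 are about equally far along.

Where does the sulfur-sulfur bond come in? S1-S9 has made half of its change by 46% of the stretch of the path in which the bonds change. For the two bonds at H7, H7-O2 has made half of its change by 44% of that stretch, and H7-C7 has made half of its change by 43% of that stretch. The path has a single stage.

Now look again at H7-O2, H7-C7 and S1-S9. At 97% of the stretch of the path in which the bonds change, the electronic energy at B3LYP-D3(BJ)/def2-SVP in the gas phase is 6.4 kcal/mol above the minimum at the reactant end of the path, with H7-O2 at 0.99 Å (bond order 0.80), H7-C7 at 2.00 Å (0.07), S1-S9 at 2.85 Å (0.17). The step as a whole comes out with a reaction energy of 4.9 kcal/mol at B3LYP-D3(BJ)/def2-SVP in the gas phase, in electronic energy, between the minima at the two ends of the path. The def2-SVP basis is too small for the bonds of oxidised sulfur. B3LYP-D3(BJ)/def2-SVP puts this step's reaction energy too low: on the same geometries ωB97M-V/def2-TZVP gives +14.5 kcal/mol.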